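On the ring of `O=c1o[cH:5][cH:2][cH:7][cH:4]1`, C5 sits next to the ring oxygen and C4 next to the carbonyl carbon. On `O=C/[CH:9]=[CH:6]/Cl`, C9 carries the formyl group and C6 carries the chlorine atom. The step as drawn is `O=c1o[cH:5][cH:2][cH:7][cH:4]1.O=C/[CH:9]=[CH:6]/Cl>>O=C[C@H:9]1[C@@H:4]2C(=O)O[C@@H:5]([CH:2]=[CH:7]2)[C@@H:6]1Cl`. Two bonds form, C4-C9 and C5-C6. C9-C6, C4-C7 and C5-C2 drop to single bonds and C7-C2 rises to a double bond. The step drawn here, read from left to right, is a Diels-Alder reaction of a 2-pyrone with an alkene.

Which ends of the two molecules should pair most readily? The forecaster reasoned, mistakenly, that the ring oxygen pushes electron density onto C5, which would make C5 the nucleophilic end of the diene; in fact the oxygen donates to C2 and C4, and the nucleophilic end is C4. On the same mistaken view, it judged C4 to be a comparatively poor end beside the lactone carbonyl. The forecaster argued that the formyl group makes C6 the electrophilic site, and that the chlorine would take away some of that character without reversing the polarity. The forecaster concluded that C5 and C6 should be the best match, so that C5-C6 would change before C4-C9.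

What should the path look like as a whole? Both bonds were expected to close in one concerted event, and the path should run in a single stage with no intermediate. The forecaster expected a transition state roughly midway in bond formation, which would make it central.

What should the climb cost? The forecaster thought that the pyrone would give up part of its ring stabilization and that C9 would lose conjugation as it pyramidalized. It reasoned that the supposed polar match and the conjugating aldehyde would offset part of that cost.

Does the path pass through an intermediate on its way? The blind forecast that the path would run in one stage holds: the path has a single stage.

Unless something else is named, an energy here is an electronic energy at B3LYP-D3(BJ)/def2-SVP in the gas phase and a barrier is counted from the complex of the two partners. The charges are IAO charges and the bond orders are of Wiberg's kind, in the IAO basis. The atoms to watch along the stretch are C4, C9, C5 and C6. 25% of the way along the stretch of the path in which the bonds change, the electronic energy at B3LYP-D3(BJ)/def2-SVP in the gas phase lies 17.9 kcal/mol above the complex of the two partners; C4-C9 measures 2.52 Å (bond order 0.13), C5-C6 measures 2.29 Å (0.21).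

Where does the transition state lie on this stretch? 44% of the stretch of the path in which the bonds change lies before the transition state.

How high does it stand? The calculation gives a barrier of 25.1 kcal/mol at ωB97M-V/def2-TZVP//B3LYP-D3(BJ)/def2-SVP in the gas phase, in electronic energy, above the complex of the two partners. The path's own profile has a barrier of 22.8 kcal/mol at B3LYP-D3(BJ)/def2-SVP in the gas phase, in electronic energy, above the complex of the two partners. The blind forecast of 18.0 kcal/mol for the barrier in electronic energy above the complex of the two partners at B3LYP-D3(BJ)/def2-SVP in the gas phase came out 4.8 kcal/mol too low.

How far have the two forming bonds come at that point? The blind forecast that the transition state would be central holds: early or late is judged here by the bond orders: on average the two forming bonds have come 41% of their way at the transition state (early under 40%, late over 60%), which makes it central; the place on the way, in per cent of the stretch, is a second measure.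

Do C5-C6 and C4-C9 change together or one after the other? The blind forecast that C5-C6 would change before C4-C9 along the path has the numbers leaning for it: they put C5-C6 ahead, though not by enough on every measure for a firm call. C5-C6 has made half of its change by 44% of the stretch of the path in which the bonds change, and C4-C9 has made half of its change by 58% of that stretch.

Beyond the transition state, the same four atoms stay in view. 74% of the way along the stretch of the path in which the bonds change, the electronic energy at B3LYP-D3(BJ)/def2-SVP in the gas phase lies 8.5 kcal/mol above the complex of the two partners; C4-C9 measures 2.10 Å (bond order 0.63), C5-C6 measures 1.64 Å (0.88). The point at 74% of that stretch is not the path's end: its energy stands 23.8 kcal/mol above the minimum at the product end of the path. The step as a whole has a reaction energy of -15.3 kcal/mol at B3LYP-D3(BJ)/def2-SVP in the gas phase, in electronic energy, between the minima at the two ends of the path. B3LYP-D3(BJ)/def2-SVP puts this step's reaction energy too high: on the same geometries ωB97M-V/def2-TZVP gives -22.9 kcal/mol.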